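`C[C@H:6]1[O:9][CH:8]=[C:7]1c1ccncc1`

Groups first. C6 carries a methyl group and one hydrogen, and it is the stereocentre of the reactant, drawn with a defined configuration. C7 carries a pyridyl group, a pyridine ring bonded through the carbon opposite its nitrogen. C8 carries one hydrogen and nothing else. O9 has no substituent and stands between C6 and C8. The whole molecule, labels on: `C[C@H:6]1[O:9][CH:8]=[C:7]1c1ccncc1`.

The reactant's ring has four atoms, one oxygen and three carbons, and holds one carbon-carbon double bond. Walking round the labels: C6 is bonded to O9, O9 to C8, C8 to C7, and C7 back to C6. The ring's double bond lies between C7 and C8, so the pyridyl group stands on an alkene carbon, and the methyl group stands on the saturated carbon next to the ring oxygen. That saturated carbon, C6, is also the direct neighbour of the pyridyl-bearing C7.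

Now what happens at these atoms: O9-C6 breaks, O9-C8 rises to a double bond, C7-C6 rises to a double bond and C8-C7 drops to a single bond. All four bonds of the ring change, and what comes out is an open chain.

The product, labels on: `C/[CH:6]=[C:7](/c1ccncc1)[CH:8]=[O:9]`. C8, with its hydrogen and O9, is now an aldehyde group, attached to C7. C7 keeps the pyridyl group, and the pyridine ring is drawn unchanged. C6 keeps its methyl group and its hydrogen but is now an alkene carbon, so the reactant's stereocentre is gone. The new alkene has a defined geometry as drawn: the methyl group and the aldehyde group stand on one side, the pyridyl group on the opposite side.

This reaction's class has a card, which rests on 30 reactions of our own computing; each is, as drawn, a four-electron ring opening of a 2H-oxete, and has a path that joins its two ends; all of them have an aryl or hetaryl group as their varied group. The level is ωB97M-V/def2-TZVP//B3LYP-D3(BJ)/def2-SVP in the gas phase, the energies are electronic, and a barrier counts from the minimum at the reactant end of the path. The card's barriers have a median of 29.4 kcal/mol; eight of ten lie between 26.4 kcal/mol and 31.3 kcal/mol. The card's test on itself: each member is left out in turn and given the median of the others; the mean absolute error is 1.8 kcal/mol, and 53% of the estimates lie within two kcal/mol. This reaction's own estimate, made without it, is 29.3 kcal/mol. Computed for this reaction itself, the barrier is 31.2 kcal/mol. Against the card's middle eight tenths this barrier lies at the span's upper edge. At 1.9 kcal/mol too low, the estimate's miss is about as large as the card's mean error of 1.8 kcal/mol. At the saddle point, O9-C6 measures 2.04 Å to 2.08 Å in eight of ten of the card's reactions, 2.06 Å by the card's estimate and 2.06 Å in the calculation. Judged by how far the bond changes have come, the transition state is central.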